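`O=c1o[cH:3][cH:6][cH:2][c:1]1Cl.[CH:9]#[CH:8]>>O=C1O[C@@H:3]2[CH:6]=[CH:2][C@@:1]1(Cl)[CH:9]=[CH:8]2`

`O=c1o[cH:3][cH:6][cH:2][c:1]1Cl.c1csc([C:9]#[CH:8])c1>>O=C1O[C@@H:3]2[CH:6]=[CH:2][C@@:1]1(Cl)[C:9](c1cccs1)=[CH:8]2`

The two reactions drawn here belong to one class: read from left to right, each is a Diels-Alder reaction of a 2-pyrone with an alkyne.

The single change between the two structures is at C9 of the alkyne: it carries a hydrogen atom in the hydrogen member and a 2-thienyl group in the 2-thienyl member. That group is a five-membered ring of four carbons and one sulfur, joined to C9 through the ring carbon next to the sulfur. The other alkyne carbon, C8, bears a hydrogen in both reactions. The partner is also the same in both: a chlorinated pyrone, a six-membered lactone ring of five carbons and one oxygen. Going round that ring from the carbonyl carbon, away from the ring oxygen, one meets C1, which holds the chlorine, then C2, C6 and C3, and C3 is bonded to the ring oxygen. In both reactions two bonds form, C1-C9 and C3-C8, and no bond breaks. C9-C8 goes from a triple to a double bond, C1-C2 and C6-C3 each drop to a single bond, and C2-C6 rises to a double bond. The changed group therefore sits directly on a reacting atom, C9, which gains the new bond to C1. Each product is a bridged bicyclic lactone with C1 and C3 as its bridgeheads, linked by three two-atom bridges: C2-C6, C9-C8, and the carbonyl carbon with the ring oxygen. The chlorine stays on C1, and in the 2-thienyl member the group stays on C9, now an alkene carbon.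

All barriers here are electronic energies in the gas phase; for either member a barrier is the height above the separated molecules; the geometries come from B3LYP-D3(BJ)/def2-SVP for both levels; two barriers that lie 1.0 kcal/mol or less apart count as too close to call.

At B3LYP-D3(BJ)/def2-SVP the barrier is 17.9 kcal/mol for the hydrogen member and 12.2 kcal/mol for the 2-thienyl member; between the two lies a gap of 5.7 kcal/mol, the 2-thienyl member being the lower.

The barriers at B3LYP-D3(BJ)/def2-TZVP are 21.1 kcal/mol for the hydrogen member and 16.2 kcal/mol for the 2-thienyl member: the 2-thienyl member has the lower one, by 4.9 kcal/mol.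

With the change of level the hydrogen member's barrier moves by +3.2 kcal/mol and the 2-thienyl member's by +4.0 kcal/mol; the gap, the 2-thienyl member's barrier less the hydrogen member's, goes from -5.7 kcal/mol to -4.9 kcal/mol: a move of 0.8 kcal/mol.

Among 533 counted pairs that 315 reactions of the class form, a gap moves by 0.5 kcal/mol in the median where a barrier moves by 3.7 kcal/mol (sizes alone), and by 1.0 kcal/mol or less in eight pairs of ten; counted over the 344 pairs whose gap is called at B3LYP-D3(BJ)/def2-SVP: the same order at B3LYP-D3(BJ)/def2-TZVP in 296, the other order in none, too close to call in 48; this pair is among those counted.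

With a further pair of the class in view, the estimate of the gap at B3LYP-D3(BJ)/def2-TZVP is the gap at B3LYP-D3(BJ)/def2-SVP, to within 1.0 kcal/mol in eight cases of ten; the barriers themselves move at least twice as far: 3.7 kcal/mol in the median against 0.5 kcal/mol; none of these numbers says how accurate either level is.

For this pair the gap's move is 0.8 kcal/mol: within the 1.0 kcal/mol of eight in ten; the order of the two holds, with the 2-thienyl member the lower at B3LYP-D3(BJ)/def2-SVP as at B3LYP-D3(BJ)/def2-TZVP.

How often such an estimate holds was counted on some computed cases of the class; for further cases it may hold less often.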